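Two bonds have to be made in `F[C:9]([CH:6]=[CH2:1])=[CH2:7].c1cc(C[CH:5]=[O:4])ccn1>>F[C:9]1=[CH:6][CH2:1][C@@H:5](Cc2ccncc2)[O:4][CH2:7]1`: C1-C5 and C7-O4. What has to give way for them? In the drawing no bond breaks outright, but the double bonds cannot stay as they are. C5-O4 drops to a single bond. C1-C6 drops to a single bond, C9-C7 drops to a single bond, and C6-C9 rises to a double bond. The fluorine stays on C9, and C5 keeps its methylene link to the pyridine ring. Reading round the product, the new ring runs C1, C5, O4, C7, C9, C6 and holds six atoms.

The step drawn here, read from left to right, is a hetero-Diels-Alder reaction of a diene with a heterodienophile.

The calculation has an exo transition state, with the reacting atoms in a ring of six atoms. How high does that saddle point stand? A sceptic asks something else beforehand: a height above what, and in which energy? Unless something else is named, an energy here is an electronic energy at ωB97M-V/def2-TZVP on geometries from B3LYP-D3(BJ)/def2-SVP in the gas phase and a barrier is counted from the separated molecules. On that footing the step faces a barrier that comes to 27.8 kcal/mol in electronic energy above the separated molecules at ωB97M-V/def2-TZVP//B3LYP-D3(BJ)/def2-SVP in the gas phase.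

One figure from one method proves little, so the next thing to know is how it behaves when the structures stay put and the energy method is exchanged. Keeping the structures of the saddle point and of the minima on both sides as B3LYP-D3(BJ)/def2-SVP gave them, the barrier in electronic energy above the separated molecules in the gas phase is 21.6 kcal/mol at B3LYP-D3(BJ)/def2-SVP, 23.8 kcal/mol at M06-2X/6-31G(d), 22.2 kcal/mol at PBE0-D3(BJ)/def2-TZVP, 25.1 kcal/mol at ωB97X-D/def2-SVP and 27.8 kcal/mol at ωB97M-V/def2-TZVP.

Each of those values still needs a direct comparison with the method that produced the structures. Here is the first of them: with B3LYP-D3(BJ)/def2-SVP as the reference, M06-2X/6-31G(d)//B3LYP-D3(BJ)/def2-SVP gives a barrier, counted from the separated molecules, that is 2.2 kcal/mol higher, in electronic energy in the gas phase. The second comparison concerns a hybrid functional with a triple-zeta basis: with B3LYP-D3(BJ)/def2-SVP as the reference, PBE0-D3(BJ)/def2-TZVP//B3LYP-D3(BJ)/def2-SVP moves the barrier, counted from the separated molecules, by no more than 0.6 kcal/mol, in electronic energy in the gas phase: the two values count as about the same. The third uses a range-separated functional: with B3LYP-D3(BJ)/def2-SVP as the reference, ωB97X-D/def2-SVP//B3LYP-D3(BJ)/def2-SVP gives a barrier, counted from the separated molecules, that is 3.5 kcal/mol higher, in electronic energy in the gas phase.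

What about the surroundings? A sceptic asks that too. The barrier, counted from the separated molecules, rises by 1.3 kcal/mol on the way from the gas phase into a conductor-like polarizable continuum model of toluene, at B3LYP-D3(BJ)/def2-SVP, in electronic energy, and the barrier, counted from the separated molecules, rises by 1.1 kcal/mol on the way from the gas phase into the SMD (solvation model based on density) continuum model of toluene, at B3LYP-D3(BJ)/def2-SVP, in electronic energy. The second solvent gets the same test. The barrier, counted from the separated molecules, rises by 2.4 kcal/mol on the way from the gas phase into a conductor-like polarizable continuum model of acetonitrile, at B3LYP-D3(BJ)/def2-SVP, in electronic energy, and the barrier, counted from the separated molecules, rises by 1.9 kcal/mol on the way from the gas phase into the SMD (solvation model based on density) continuum model of acetonitrile, at B3LYP-D3(BJ)/def2-SVP, in electronic energy.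

One question remains: where does the step lead? The step has a reaction energy of -26.0 kcal/mol in electronic energy between the minima at the two ends of the path at ωB97M-V/def2-TZVP//B3LYP-D3(BJ)/def2-SVP in the gas phase. The path shows a reaction energy of -24.5 kcal/mol in electronic energy between the minima at the two ends of the path at B3LYP-D3(BJ)/def2-SVP in the gas phase.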